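In `N#CC[N:4]=[N+:6]=[N-:8].Fc1c(F)c(F)c(C[C:3]#[CH:2])c(F)c1F>>N#CC[n:4]1[n:6][n:8][cH:2][c:3]1Cc1c(F)c(F)c(F)c(F)c1F`, the groups on and next to the reacting atoms can be read straight from the drawing. N4 of the azide carries a cyanomethyl group, and N8 is the terminal nitrogen of the chain through N6. C3 of the alkyne carries a methylene link to a pentafluorophenyl ring, and C2 carries a single hydrogen. N4-C3 and N8-C2 are the new bonds. The drawn product holds a five-membered ring of three nitrogens and two carbons, with the cyanomethyl group and the pentafluorobenzyl group on neighbouring ring atoms.

The step drawn here, read from left to right, is a 1,3-dipolar cycloaddition of an azide to an alkyne.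

The forecaster reasoned that the cyanomethyl group would lower the frontier orbitals of the azide somewhat. It thought the alkyne essentially unactivated, with a pentafluorobenzyl group that would withdraw inductively and stay out of conjugation with the triple bond. The forecaster concluded that neither molecule would be strongly polarized toward the other and that the orbital match should be mediocre. It pictured the electronic barrier as set mostly by the bending of the azide and of the alkyne. Mild deactivation of both molecules should nudge that barrier slightly upward. For the reaction energy, the forecaster argued that one pi bond of the alkyne and the pi system of the azide would give way to two new bonds and a new ring. It expected that exchange to be exothermic.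

The level is ωB97M-V/def2-TZVP//B3LYP-D3(BJ)/def2-SVP in the gas phase, the energies are given in electronic energy and a barrier is counted from the separated molecules, unless something else is named. The calculation arrives at a barrier that comes to 15.8 kcal/mol in electronic energy above the separated molecules at ωB97M-V/def2-TZVP//B3LYP-D3(BJ)/def2-SVP in the gas phase. On the height of this climb, the blind forecast of 26.0 kcal/mol for the barrier in electronic energy above the separated molecules at ωB97M-V/def2-TZVP//B3LYP-D3(BJ)/def2-SVP in the gas phase came out 10.2 kcal/mol too high.

The zero-point term comes in first, with a barrier that comes to 16.9 kcal/mol in electronic energy with zero-point energy above the separated molecules at ωB97M-V/def2-TZVP//B3LYP-D3(BJ)/def2-SVP in the gas phase. Next stands a barrier that comes to 16.3 kcal/mol in enthalpy above the separated molecules at ωB97M-V/def2-TZVP//B3LYP-D3(BJ)/def2-SVP in the gas phase. The free energy of activation is the free-energy difference between the saddle point and the starting molecules, the quantity from which a rate constant is obtained. It enters here as a barrier that comes to 31.1 kcal/mol in free energy (harmonic, 1 atm) above the separated molecules at ωB97M-V/def2-TZVP//B3LYP-D3(BJ)/def2-SVP in the gas phase. A different treatment of the low modes yields a barrier that comes to 31.6 kcal/mol in free energy (low modes after Grimme, 1 atm) above the separated molecules at ωB97M-V/def2-TZVP//B3LYP-D3(BJ)/def2-SVP in the gas phase. A change of standard state brings a barrier that comes to 29.2 kcal/mol in free energy (harmonic, 1 M) above the separated molecules at ωB97M-V/def2-TZVP//B3LYP-D3(BJ)/def2-SVP in the gas phase. Both changes at once yield a barrier that comes to 29.7 kcal/mol in free energy (low modes after Grimme, 1 M) above the separated molecules at ωB97M-V/def2-TZVP//B3LYP-D3(BJ)/def2-SVP in the gas phase.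

The path ends with a reaction energy of -69.3 kcal/mol in electronic energy between the minima at the two ends of the path at ωB97M-V/def2-TZVP//B3LYP-D3(BJ)/def2-SVP in the gas phase. The optimisation level returns a reaction energy of -68.6 kcal/mol in electronic energy between the minima at the two ends of the path at B3LYP-D3(BJ)/def2-SVP in the gas phase. The separated species yield a reaction energy of -76.0 kcal/mol in electronic energy between the separate, relaxed molecules of the two sides at ωB97M-V/def2-TZVP//B3LYP-D3(BJ)/def2-SVP in the gas phase. The blind forecast of -55.0 kcal/mol for the reaction energy in electronic energy between the separate, relaxed molecules of the two sides at ωB97M-V/def2-TZVP//B3LYP-D3(BJ)/def2-SVP in the gas phase came out 21.0 kcal/mol too high.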